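`[CH2:6]=[CH2:2].C[CH2:1][O:4][CH:5]=O`

One structure at a time, and I commit before I move on. In step 1 C6-H1 and C2-C5 form and H1-C1 and C5-O4 break. What does that leave behind? I lay out the two reactants and read the labels. The alkene is ethene, `C=C`, with labels `[CH2:6]=[CH2:2]`. The ester is ethyl formate, `CCOC=O`, with labels `C[CH2:1][O:4][CH:5]=O`. C2 and C6 are the two carbons of the alkene. C1 is the methylene carbon of the ethyl group. It carries H1 and is bonded to O4. O4 is bonded to the formyl carbon C5. The methyl group on C1 takes no part. The carbonyl oxygen on C5 takes no part either.

Now I set reactant and product side by side. In the reactant H1 is bonded to C1; in the product it is bonded to C6. In the reactant C5 is bonded to O4; in the product it is bonded to C2. C1 and O4 keep each other. C1-O4 rises to a double bond. C2-C6 drops to a single bond. The ethoxy part has become acetaldehyde, `C[CH:1]=[O:4]`. The formyl group and H1 sit on the two former alkene carbons, and that is propanal, `[CH3:6][CH2:2][CH:5]=O`. C6 is a methyl carbon there, bonded to C2. Two molecules in, two molecules out.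

I count the atoms that take part: C1, H1, C6, C2, C5, O4. At the saddle point the reacting atoms form a ring of six atoms. What does that ring look like? The optimised structure has C6-H1 at 1.32 Å and C2-C5 at 1.89 Å and H1-C1 at 1.36 Å and C5-O4 at 1.53 Å at the saddle point of step 1. For how much of each bond is there I need a definition: bond orders are Wiberg bond orders in the IAO basis and charges are IAO charges, at B3LYP-D3(BJ)/def2-SVP on the data set's geometries. What does H1 share with its two carbons? The hydrogen shows a C6-H1 bond order of 0.50 at the saddle point of step 1 and an H1-C1 bond order of 0.44. And the formyl carbon? Around C5 I find a C2-C5 bond order of 0.53 and a C5-O4 bond order of 0.74. The two bonds that only change their order come with a C1-O4 bond order of 1.21 and a C2-C6 bond order of 1.30.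

How high is this saddle point? I need the conventions. A barrier counts from the side before its step, each molecule optimised on its own, and stands, like every energy here, at B3LYP-D3/TZVP in the gas phase; all are electronic energies, without zero-point or thermal corrections. From the RGD1 data set come the energies, at B3LYP-D3/TZVP; from us the bond orders and charges, at B3LYP-D3(BJ)/def2-SVP on its geometries; the set tied each saddle point to its reaction by a trained classifier and reports no path followed from any of them at a DFT level. The calculation finds a barrier of 54.7 kcal/mol for step 1. Side against side, it comes with a reaction energy of -3.4 kcal/mol for step 1.

I commit to that and turn to the two aldehydes. The labels are carried from one step into the next, so that an atom has one label throughout. Where a molecule has several like atoms, which of them gets the label is our convention, no finding.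

Now the second step. Its reactants, with labels, are `C[CH:1]=[O:4]` and `O=[CH:5][CH2:2][CH3:6]`. In step 2 C2-C1 and C5-O4 form and C2-C5 breaks. I read the labels. C2 is the methylene carbon next to the formyl group of propanal. In the reactant it is bonded to C5; in the product it is bonded to C1, the carbonyl carbon of acetaldehyde. O4 is the carbonyl oxygen of acetaldehyde, and in the product it is bonded to C5. The ethyl group of propanal sits on C1 in the product, and the formyl group sits on O4. C1-O4 drops to a single bond. One molecule results: `CCC(C)OC=O`, with labels `C[CH:1]([O:4][CH:5]=O)[CH2:2][CH3:6]`. It is a formate ester with a sec-butyl group. C1 carries a methyl group, an ethyl group, a hydrogen and O4.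

I count the atoms that take part: C1, O4, C5, C2. At the saddle point the reacting atoms form a ring of four atoms. How long are the three changing bonds there? The saddle point shows C2-C1 at 2.16 Å and C5-O4 at 1.73 Å and C2-C5 at 2.00 Å at the saddle point of step 2. For the two forming bonds I read a C2-C1 bond order of 0.35 and a C5-O4 bond order of 0.47. The breaking bond has a C2-C5 bond order of 0.44, and the carbonyl bond of acetaldehyde has a C1-O4 bond order of 1.25. How high is this one? The climb comes out as a barrier of 66.0 kcal/mol for step 2. Side against side, there is a reaction energy of -23.5 kcal/mol for step 2. For the back reaction I note a reverse barrier of 89.5 kcal/mol for step 2.

From the first structure to the last, by the labels: C6-H1 and C2-C1 are there at the end and were not at the start; H1-C1 was there at the start and is not at the end; C2-C5 forms and breaks again on the way; C5-O4 breaks and forms again on the way.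

Each step is told. I lay the two next to each other. Each step is an entry of its own in the data set; we have joined them: one entry's product side is the next entry's reactant side, and its energies in the two entries agree within 0.05 kcal/mol. Whether a molecule would take this road, the numbers do not say. I stand at the two aldehydes and look in both directions: the way on from the products of step 1, 66.0 kcal/mol to get over step 2's saddle point, is higher than the way back, 58.1 kcal/mol to get over step 1's. I put the two barriers side by side: step 2 has the largest barrier, 66.0 kcal/mol, which is also the largest rise to any later saddle point: judged by electronic energy, it is the slowest step of this chain. For that saddle point: the saddle point of step 2 lies 62.6 kcal/mol above the starting molecules: the products of step 1 lie 3.4 kcal/mol below the starting molecules, and step 2's barrier of 66.0 kcal/mol comes on top of that. Where is the top? The highest point of this chain is the saddle point of step 2, 62.6 kcal/mol above the starting molecules. And the sec-butyl ester: the end of this chain lies 26.9 kcal/mol below the starting molecules.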